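The bonds to be made and broken are named by the labels of the reaction `C[NH:5][C:6]#N.N/[N:8]=[CH:7]/N>>C[NH:5][C@@H:7](N)[N:8](N)[C:6]#N`. Two carbon-nitrogen bonds form, a carbon-nitrogen bond breaks and a carbon-nitrogen double bond becomes a single bond: this step and the other members of its class, steps that start from two molecules, taken from a public data set and computed anew, share this pattern of bonds. Of a structure only the changing bonds, and which of them have an atom in common, decide on membership; 10 non-hydrogen atoms is the largest member's size. Two bonds have to be made, N5-C7 and C6-N8, and one has to be broken, N5-C6, while C7-N8 drops to a single bond. One molecule is a cyanamide carrying a methyl group: N5 bears that methyl group and one hydrogen and is bonded to C6, and C6 is the carbon of a cyano group, triple-bonded to a nitrogen atom without a label. The other molecule is an open chain of four non-hydrogen atoms: N8 bears an amino group and is double-bonded to C7, and C7 bears one hydrogen and another amino group. At the saddle point the reacting atoms form a ring of four atoms, which runs from N5 to C6, on to N8, on to C7 and back to N5. The product `C[NH:5][C@@H:7](N)[N:8](N)[C:6]#N` has C7 as a new stereocentre, bearing one hydrogen, an amino group, the methylamino group through N5, and N8; N8 now bears an amino group, C7 and the cyano group through C6. In this class two molecules meet at the saddle point; level, geometries and harmonic frequencies: B3LYP-D3(BJ)/def2-SVP; ideal gases, 298.15 K, 1 atm each; barriers count from the separated molecules. Zero-point energy, thermal enthalpy and entropy all change on the way up; the first two changes, and minus the temperature times the third, make the electronic barrier a free energy of activation. This step's barrier is 41.0 kcal/mol in electronic energy and 55.6 kcal/mol in free energy: a correction of +14.6 kcal/mol. The entropy term alone comes to +14.0 kcal/mol: at the saddle point two molecules move as one unit, and free motion has turned into vibration. Among 102 steps of this class the correction runs from +12.0 kcal/mol to +15.1 kcal/mol in four cases of five, with +13.9 kcal/mol as its median; the step told here lies inside that range. On a further step of the class add 13.9 kcal/mol to the electronic barrier and keep a margin of 1.9 kcal/mol: that held in at least four of five counted steps. Here: 41.0 kcal/mol plus 13.9 kcal/mol makes 54.9 kcal/mol, against 55.6 kcal/mol computed: 0.7 kcal/mol apart, inside the margin.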